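Both paths begin from the same two molecules, the nitrone `c1ccc([N+:3](=[CH2:9])[O-:1])cc1` and the alkyne `Cl[C:6]#[CH:5]`. In the nitrone, N3 bears the formal positive charge and carries the phenyl ring, the doubly bonded methylene end C9 and the formally negative oxygen O1. In the alkyne, C6 carries the chlorine and C5 carries the hydrogen, with a triple bond between them. On both paths C9 and O1 each take up a new bond to one alkyne carbon, and a ring of five atoms closes, made of C9, N3, O1, C5 and C6. C9-N3 drops to a single bond in either product. The triple bond between C5 and C6 ends as a double bond.

What differs is which alkyne carbon goes to which end of the nitrone. On the substituted carbon at carbon path, `c1ccc([N+:3](=[CH2:9])[O-:1])cc1.Cl[C:6]#[CH:5]>>Cl[C:6]1=[CH:5][O:1][N:3](c2ccccc2)[CH2:9]1`, C9-C6 forms and O1-C5 forms: the chlorine-bearing carbon binds the methylene end and the hydrogen-bearing carbon binds the oxygen. The product `Cl[C:6]1=[CH:5][O:1][N:3](c2ccccc2)[CH2:9]1` has its chlorine on the ring carbon next to C9. On the substituted carbon at oxygen path, `c1ccc([N+:3](=[CH2:9])[O-:1])cc1.Cl[C:6]#[CH:5]>>Cl[C:6]1=[CH:5][CH2:9][N:3](c2ccccc2)[O:1]1`, C9-C5 forms and O1-C6 forms: the chlorine-bearing carbon binds the oxygen and the hydrogen-bearing carbon binds the methylene end. The product `Cl[C:6]1=[CH:5][CH2:9][N:3](c2ccccc2)[O:1]1` has its chlorine on the ring carbon next to O1. How far have the new bonds come at each saddle point, how high is each barrier, and which of the two paths has the lower one?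

Throughout, bond orders are Wiberg bond orders in the IAO basis, at B3LYP-D3(BJ)/def2-SVP. How far have C9-C6 and O1-C5 come on the substituted carbon at carbon path? The reacting atoms form a ring of five atoms, with lengths of 2.21 Å for C9-C6 and 2.22 Å for O1-C5 at the transition state of the substituted carbon at carbon path. C9-C6 has made 31% of its change in bond order, and O1-C5 has made 23% of its change in bond order.

And C9-C5 and O1-C6 on the substituted carbon at oxygen path? Here too the reacting atoms form a ring of five atoms, with lengths of 2.28 Å for C9-C5 and 2.19 Å for O1-C6 at the transition state of the substituted carbon at oxygen path. C9-C5 has made 28% of its change in bond order, and O1-C6 has made 23% of its change in bond order.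

Where do these two saddle points stand along their paths? The transition state is early in both paths.

How high, then, does each saddle point stand above the two starting molecules? Unless something else is named, an energy here is an electronic energy at ωB97M-V/def2-TZVP on geometries from B3LYP-D3(BJ)/def2-SVP in the gas phase and a barrier is counted from the separated molecules. In the calculation, from the substituted carbon at carbon path to the substituted carbon at oxygen path the barrier in electronic energy above the separated molecules at ωB97M-V/def2-TZVP//B3LYP-D3(BJ)/def2-SVP in the gas phase goes down by 1.3 kcal/mol, from 10.7 kcal/mol to 9.4 kcal/mol. On these barriers, the substituted carbon at oxygen path is favoured over the substituted carbon at carbon path, of the paths computed.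

What lies between the starting molecules and each of the two ring products? The reaction energy in electronic energy between the separate, relaxed molecules of the two sides at ωB97M-V/def2-TZVP//B3LYP-D3(BJ)/def2-SVP in the gas phase on the substituted carbon at carbon path, -57.2 kcal/mol, is higher than that on the substituted carbon at oxygen path, -59.0 kcal/mol.

One question on the barriers stays open: what do they come to at the level of the geometries themselves? The barrier in electronic energy above the separated molecules at B3LYP-D3(BJ)/def2-SVP in the gas phase on the substituted carbon at carbon path, 5.7 kcal/mol, and that on the substituted carbon at oxygen path, 5.0 kcal/mol, are about the same.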